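A: Take the bonds in `CO[C@H:2]1[CH:5]=[C:3](Oc2ccccc2)[C:8]1=O>>CO/[CH:2]=[CH:5]/[C:3](Oc1ccccc1)=[C:8]=O`. C8-C2 breaks, C8-C3 rises to a double bond, C5-C2 rises to a double bond, and C3-C5 drops to a single bond.

B: What do those atoms carry?

A: The ring as drawn has four atoms. The methoxy group stands on C2, the phenoxy group on C3, and the carbonyl oxygen on C8. As drawn, from left to right, this step is an electrocyclic ring opening of a cyclobutenone to a vinylketene.

B: Then the questions are plain. How high is the saddle point between the two ends? Is that height one number or several, and what changes it when the same saddle point is kept? Where do the two ends lie against each other?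

A: We need a convention. Barriers are counted from the reactant at its lowest located minimum; unless something else is named they are given in electronic energy, in the gas phase, at ωB97M-V/def2-TZVP//B3LYP-D3(BJ)/def2-SVP. The step faces a 27.9 kcal/mol barrier in electronic energy above the reactant at its lowest located minimum at ωB97M-V/def2-TZVP//B3LYP-D3(BJ)/def2-SVP in the gas phase.

B: That is the bare electronic energy of the saddle point. What happens once zero-point energy enters?

A: The barrier then comes out as a 26.5 kcal/mol barrier in electronic energy with zero-point energy above the reactant at its lowest located minimum at ωB97M-V/def2-TZVP//B3LYP-D3(BJ)/def2-SVP in the gas phase. Going from electronic energy to electronic energy with zero-point energy at B3LYP-D3(BJ)/def2-SVP in the gas phase lowers the barrier, counted from the reactant at its lowest located minimum, by 1.5 kcal/mol.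

B: And as enthalpy?

A: Enthalpy gives a 26.5 kcal/mol barrier in enthalpy above the reactant at its lowest located minimum at ωB97M-V/def2-TZVP//B3LYP-D3(BJ)/def2-SVP in the gas phase. Going from electronic energy to enthalpy at B3LYP-D3(BJ)/def2-SVP in the gas phase lowers the barrier, counted from the reactant at its lowest located minimum, by 1.4 kcal/mol.

B: Free energy next, with the vibrations treated as harmonic.

A: The calculation has a 26.7 kcal/mol barrier in free energy (harmonic, 1 atm) above the reactant at its lowest located minimum at ωB97M-V/def2-TZVP//B3LYP-D3(BJ)/def2-SVP in the gas phase. Going from electronic energy to free energy (harmonic, 1 atm) at B3LYP-D3(BJ)/def2-SVP in the gas phase lowers the barrier, counted from the reactant at its lowest located minimum, by 1.2 kcal/mol.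

B: What is the treatment of low modes after Grimme?

A: Each vibration's entropy is placed between that of a harmonic oscillator and that of a free rotor, and the softer the vibration, the closer to the rotor, while zero-point energy and enthalpy stay harmonic. With that treatment the step shows a 26.5 kcal/mol barrier in free energy (low modes after Grimme, 1 atm) above the reactant at its lowest located minimum at ωB97M-V/def2-TZVP//B3LYP-D3(BJ)/def2-SVP in the gas phase. Going from electronic energy to free energy (low modes after Grimme, 1 atm) at B3LYP-D3(BJ)/def2-SVP in the gas phase lowers the barrier, counted from the reactant at its lowest located minimum, by 1.4 kcal/mol.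

B: Now change the standard state.

A: The harmonic treatment gives a 26.7 kcal/mol barrier in free energy (harmonic, 1 M) above the reactant at its lowest located minimum at ωB97M-V/def2-TZVP//B3LYP-D3(BJ)/def2-SVP in the gas phase. The treatment after Grimme gives a 26.5 kcal/mol barrier in free energy (low modes after Grimme, 1 M) above the reactant at its lowest located minimum at ωB97M-V/def2-TZVP//B3LYP-D3(BJ)/def2-SVP in the gas phase.

B: All of these rest on one level and one set of geometries. What do other levels give on the same geometries?

A: The barrier in electronic energy above the reactant at its lowest located minimum in the gas phase, always with the saddle point and the minima on both sides as optimised at B3LYP-D3(BJ)/def2-SVP, comes to 23.0 kcal/mol at B3LYP-D3(BJ)/def2-SVP, 25.2 kcal/mol at PBE0-D3(BJ)/def2-TZVP, 28.1 kcal/mol at ωB97X-D/6-311+G(d,p) and 27.9 kcal/mol at ωB97M-V/def2-TZVP.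

B: And each shift against the level of the geometries?

A: Going from B3LYP-D3(BJ)/def2-SVP to PBE0-D3(BJ)/def2-TZVP//B3LYP-D3(BJ)/def2-SVP, in electronic energy in the gas phase, raises the barrier, counted from the reactant at its lowest located minimum, by 2.2 kcal/mol. Going from B3LYP-D3(BJ)/def2-SVP to ωB97X-D/6-311+G(d,p)//B3LYP-D3(BJ)/def2-SVP, in electronic energy in the gas phase, raises the barrier, counted from the reactant at its lowest located minimum, by 5.2 kcal/mol.

B: Where does the step lead?

A: The opening has a 3.3 kcal/mol reaction energy in electronic energy between the minima at the two ends of the path at B3LYP-D3(BJ)/def2-SVP in the gas phase. It also has a 4.9 kcal/mol reaction energy in electronic energy between the minima at the two ends of the path at ωB97M-V/def2-TZVP//B3LYP-D3(BJ)/def2-SVP in the gas phase.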